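I start from the drawing: `COc1ccc([N:3]=[N+:8]=[N-:6])cc1.C[C:7]#[CH:9]>>COc1ccc(-[n:3]2[n:8][n:6][cH:9][c:7]2C)cc1`. The forecaster reasoned that the methoxy group would raise the occupied frontier orbital of the nitrogen chain. The forecaster reasoned that the methyl group would raise both frontier orbitals of the triple bond.

The step drawn here, read from left to right, is a 1,3-dipolar cycloaddition of an azide to an alkyne. Partner A is `COc1ccc([N:3]=[N+:8]=[N-:6])cc1`, which bears N3, N6 and N8, and partner B is `[CH:9]#[C:7]C`, which bears C7 and C9.

I read the drawing before anything else. The aryl ring bears a methoxy group and sits on N3. N8 carries a positive formal charge and N6 a negative one. C7 bears the methyl group and C9 bears a hydrogen. Two bonds form: N3-C7 and N6-C9. The product holds a ring of five atoms. I commit to those facts and go back to the reasoning.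

The forecaster judged that neither partner would carry a strong acceptor. The forecaster expected a wide orbital gap and a slow ring closure. The forecaster reasoned that the aryl group on N3 would come near the methyl group on C7 and that this would cost extra energy. The forecaster guessed its barrier from these two considerations.

Now the two lengths. The forecaster mistook N6 for the more nucleophilic end of the chain, which in an azide is the substituted nitrogen, N3. On that premise, N6 should pair with the open terminal carbon C9, and that bond should be the shorter one. N3-C7 should trail because it would join two substituted atoms with a poorer match of orbital coefficients.

Then the look of the saddle point. The forecaster pictured two forming bonds still beyond their final lengths. The forecaster pictured the termini pyramidalized and the nitrogen chain bent. The forecaster concluded that the transition state would be central.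

That is the forecast. I turn to the calculation and take one item at a time.

The path runs in one stage. The saddle point on that path carries a single imaginary frequency of 427i cm-1.

I look at the new bonds one by one. The optimised structure has N3-C7 at 2.28 Å at the transition state. The forecast of 2.30 Å for N3-C7 proved 0.02 Å too long, which counts as a hit.

Then the other bond. The same structure has N6-C9 at 2.09 Å. The forecast of 2.15 Å for N6-C9 proved 0.06 Å too long, which counts as a hit.

I need a measure for the next question. By bond order is meant the Wiberg bond order in the IAO basis, by charge the IAO charge, at B3LYP-D3(BJ)/def2-SVP.

How far have the two bonds come? The saddle point shows an N3-C7 bond order of 0.24 at the transition state and an N6-C9 bond order of 0.34. The two forming bonds have made 22% of their change in bond order on average. The blind forecast that the transition state would be central does not hold: this is an early transition state.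

I check the bonds inside each partner too. The same geometry has an N3-N8 bond order of 1.42 at the transition state, an N8-N6 bond order of 2.10 and a C7-C9 bond order of 2.52.

Next, the frontier orbitals. The gap from the HOMO of partner B to the LUMO of partner A at B3LYP-D3(BJ)/def2-SVP, 6.4 eV, is smaller than the gap from the HOMO of partner A to the LUMO of partner B at B3LYP-D3(BJ)/def2-SVP, 7.1 eV. Charge moves as well: partner B has given up 0.05 e of charge at the transition state, and partner A has taken up 0.05 e of charge at the transition state.

Energies are all that remain. Unless something else is named, barriers are counted from the complex of the two partners and given in electronic energy with zero-point energy, in the gas phase, at ωB97M-V/def2-TZVP//B3LYP-D3(BJ)/def2-SVP.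

I split the cost of reaching the saddle point into its parts. The 19.6 kcal/mol of electronic energy to distort partner A, the 8.2 kcal/mol of electronic energy to distort partner B and the electronic interaction energy of -13.3 kcal/mol between them add up to the barrier of 14.5 kcal/mol in electronic energy above the separated molecules at B3LYP-D3(BJ)/def2-SVP in the gas phase.

I look at the far end of the path. Between its two ends the calculation has a reaction energy that comes to -62.1 kcal/mol between the minima at the two ends of the path, in electronic energy with zero-point energy at ωB97M-V/def2-TZVP//B3LYP-D3(BJ)/def2-SVP in the gas phase.

One number is left, the climb from the complex. The calculation arrives at a barrier that comes to 25.3 kcal/mol above the complex of the two partners, in electronic energy with zero-point energy at ωB97M-V/def2-TZVP//B3LYP-D3(BJ)/def2-SVP in the gas phase. The blind forecast of 28.0 kcal/mol for the barrier in electronic energy with zero-point energy above the complex of the two partners at ωB97M-V/def2-TZVP//B3LYP-D3(BJ)/def2-SVP in the gas phase proved 2.7 kcal/mol too high.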